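Which bonds have to be made and broken in `CCOC(=O)[C@@H:6]([CH:1]=[CH2:7])[N+:5](C)(C)[O-:4]>>CCOC(=O)/[CH:6]=[CH:1]/[CH2:7][O:4][N:5](C)C`?

As drawn, from left to right, this step is a [2,3]-Meisenheimer rearrangement of an allylic amine oxide.

The new bond is C7-O4, and C6-N5 breaks.

What does the reactant hold at these atoms? N5 has four single bonds: to O4, to C6 and to two methyl groups. It carries a formal positive charge, and O4, bonded to N5 alone, carries a formal negative one. C6 bears one hydrogen, an ethyl ester group, N5 and C1, and it is the one stereocentre drawn. C1 bears one hydrogen and is double-bonded to C7, a methylene end.

What does the product hold there? It has no formal charges. O4 stands between C7 and N5, and N5 is a neutral nitrogen bonded to O4 and two methyl groups. C7 is a methylene group between C1 and O4.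

What becomes of the three-carbon chain? C7-C1 drops to a single bond, and C1-C6 rises to a double bond. This double bond is drawn trans, with the ester group on C6 and C7 on C1 on opposite sides.

Every barrier here is an electronic energy at B3LYP-D3(BJ)/def2-SVP; each barrier stands above the reactant at its lowest located minimum; a solvent model enters by single points alone, on the geometries optimised in the gas phase.

From a conductor-like polarizable continuum model of acetonitrile to the SMD (solvation model based on density) continuum model of acetonitrile this step's barrier goes from 6.8 kcal/mol to 5.8 kcal/mol, and the shift is -1.0 kcal/mol.

Taking the 89 counted steps of the class together, the median shift of the barrier is -1.0 kcal/mol; eight of ten lie between -1.5 kcal/mol and -0.8 kcal/mol; this step, itself counted, lies within that span.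

When a further step of the class is taken up, take 1.0 kcal/mol off its barrier in the conductor-like model of acetonitrile to estimate the one in the SMD model of acetonitrile; that estimate has a margin of 0.5 kcal/mol, the span's greatest distance from the median; no error of a continuum model is in that margin, only the spread of the shift.

Put to this step, the rule gives 6.8 kcal/mol less 1.0 kcal/mol, or 5.8 kcal/mol: to the tenth the barrier computed in the SMD model of acetonitrile; with nothing taken off the gap would be 1.0 kcal/mol. On the same geometries the more reliable ωB97M-V/def2-TZVP puts this step's gas-phase barrier 8.9 kcal/mol higher than B3LYP-D3(BJ)/def2-SVP does.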